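In the reactant `CC(C)(C)[C:4]1=[CH:2][CH:8]=[CH:6][C@H:7]1[SiH3:9]`, C7 is the ring carbon bonded to silicon: it carries the silyl group, Si9, and one hydrogen. Its ring neighbour C4 carries the tert-butyl group and has no hydrogen. The product `CC(C)(C)[C@:4]1([SiH3:9])[CH:2]=[CH:8][CH:6]=[CH:7]1` has both groups on C4, and C7 carries its hydrogen alone. Both structures hold a five-membered carbon ring. Reading across the arrow, Si9-C7 breaks and Si9-C4 forms. Around the ring, C4-C2 drops to a single bond and C8-C6 drops to a single bond, while C2-C8 rises to a double bond and C7-C6 rises to a double bond.

The step drawn here, read from left to right, is a [1,5]-sigmatropic shift of a silyl group around a cyclopentadiene ring.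

The saddle point of this step and the minima on both sides were optimised at B3LYP-D3(BJ)/def2-SVP, and every other level in this discussion is a single point on those structures. How high is the barrier at the level of the geometry? What does each of the other levels do to that barrier? And what reaction energy does each level assign to the step? Unless the sentence names something else, read every energy as electronic energy at B3LYP-D3(BJ)/def2-SVP in the gas phase and every barrier as measured from the reactant at its lowest located minimum.

The shifts come first, taken one functional after another, with the two basis sets of a shared functional side by side. For the first of the single points, in electronic energy in the gas phase, the change from B3LYP-D3(BJ)/def2-SVP to M06-2X/def2-TZVP//B3LYP-D3(BJ)/def2-SVP lowers the barrier, counted from the reactant at its lowest located minimum, by 2.5 kcal/mol. Two single points then share a functional, and on the first of that pair, in electronic energy in the gas phase, the change from B3LYP-D3(BJ)/def2-SVP to PBE0-D3(BJ)/def2-SVP//B3LYP-D3(BJ)/def2-SVP lowers the barrier, counted from the reactant at its lowest located minimum, by 2.9 kcal/mol. On the second of the pair, in electronic energy in the gas phase, the change from B3LYP-D3(BJ)/def2-SVP to PBE0-D3(BJ)/def2-TZVP//B3LYP-D3(BJ)/def2-SVP lowers the barrier, counted from the reactant at its lowest located minimum, by 3.2 kcal/mol. Finally, in electronic energy in the gas phase, the change from B3LYP-D3(BJ)/def2-SVP to ωB97X-D/6-311+G(d,p)//B3LYP-D3(BJ)/def2-SVP moves the barrier, counted from the reactant at its lowest located minimum, by 0.0 kcal/mol: the two values count as about the same.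

Now the barriers themselves, beginning from the value that these shifts start from. For the optimised structures, the calculation arrives at a barrier of 14.3 kcal/mol at B3LYP-D3(BJ)/def2-SVP in the gas phase, in electronic energy, above the reactant at its lowest located minimum. The first single point gives the same saddle point a barrier of 11.8 kcal/mol at M06-2X/def2-TZVP//B3LYP-D3(BJ)/def2-SVP in the gas phase, in electronic energy, above the reactant at its lowest located minimum. The first of the pair that share a functional assigns it a barrier of 11.4 kcal/mol at PBE0-D3(BJ)/def2-SVP//B3LYP-D3(BJ)/def2-SVP in the gas phase, in electronic energy, above the reactant at its lowest located minimum. The second of the pair assigns it a barrier of 11.1 kcal/mol at PBE0-D3(BJ)/def2-TZVP//B3LYP-D3(BJ)/def2-SVP in the gas phase, in electronic energy, above the reactant at its lowest located minimum. The remaining single point yields a barrier of 14.3 kcal/mol at ωB97X-D/6-311+G(d,p)//B3LYP-D3(BJ)/def2-SVP in the gas phase, in electronic energy, above the reactant at its lowest located minimum.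

What of the two ends of the path? The optimised minima themselves yield a reaction energy of 3.0 kcal/mol at B3LYP-D3(BJ)/def2-SVP in the gas phase, in electronic energy, between the reactant and the product, each at its lowest located minimum. The first single point assigns the step a reaction energy of 2.9 kcal/mol at M06-2X/def2-TZVP//B3LYP-D3(BJ)/def2-SVP in the gas phase, in electronic energy, between the reactant and the product, each at its lowest located minimum. The pair that share a functional begins with a reaction energy of 2.6 kcal/mol at PBE0-D3(BJ)/def2-SVP//B3LYP-D3(BJ)/def2-SVP in the gas phase, in electronic energy, between the reactant and the product, each at its lowest located minimum. Its second member gives a reaction energy of 3.0 kcal/mol at PBE0-D3(BJ)/def2-TZVP//B3LYP-D3(BJ)/def2-SVP in the gas phase, in electronic energy, between the reactant and the product, each at its lowest located minimum. The remaining single point closes the series with a reaction energy of 3.1 kcal/mol at ωB97X-D/6-311+G(d,p)//B3LYP-D3(BJ)/def2-SVP in the gas phase, in electronic energy, between the reactant and the product, each at its lowest located minimum.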